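`CCc1ccc(/C=C2\SC(NS(=O)(=O)[c:6]3cccc[c:8]3[NH:7][C:2]([CH3:1])=[O:3])=[N:4]C2=O)o1`

An acetyl group sits on one end of the C2-N7 bond, and H7 and a benzene ring, attached through C8, stand on the other end in `CCc1ccc(/C=C2\SC(NS(=O)(=O)[c:6]3cccc[c:8]3[NH:7][C:2]([CH3:1])=[O:3])=[N:4]C2=O)o1`. The acetyl group brings the carbonyl oxygen O3 and the methyl carbon C1 to C2. Next to C8 in the benzene ring lies C6, which carries a sulfonyl group, and the nitrogen on that sulfonyl group leads to a ring holding sulfur, N4 and a further carbonyl. Beyond that ring, a carbon-carbon double bond leads out to a furan ring bearing an ethyl group. No bond forms or breaks: this is a turn about the carbon-nitrogen bond in an N-aryl amide. We keep our eye on O3 while the acetyl group swings around C2-N7. The source of energies and geometries is OrbMol v2, which is a neural network potential.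

The drawing leaves several things open, and we write them on the board as questions. Which group faces O3 at each end of the turn? What do the torsions about C2-N7 read along the way? What do the bonds at C2 do at the top? Does N7 keep its bonds in one plane? Does the benzene ring stay where it started? Where does H7 go relative to N4? What does the crossing cost?

We start with the sides. C8 and H7 trade places: C8 is on the side of O3 in the form it leaves, H7 in the form it reaches. We now follow the turn through its torsions. In the form it leaves the dihedral angle O3-C2-N7-H7 is about 180°, at the saddle point 105°, in the form it reaches about 20°. The torsion O3-C2-N7-C8 passes from about -5° through -104° at the saddle to about 175°. At the transition state both groups on N7 lean away from O3, one on each face of the carbonyl plane.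

Next come the bonds at C2. In the form it leaves C2-N7 is 1.38 Å, at the transition state 1.45 Å, in the form it reaches 1.39 Å. C2-O3 is 1.21 Å in the form it leaves, 1.20 Å in the transition structure and 1.21 Å in the form it reaches. At the saddle point C2-C1 is 1.50 Å; it is 1.51 Å in the form it leaves and 1.51 Å in the form it reaches.

We move over to the nitrogen. The total of the bond angles around N7 reads about 355° at the saddle point, against 360° in the form it leaves and 357° in the form it reaches. The group joined through C8-N7 turns as well. The departure from flat about C8-N7 is about 10° in the form it leaves, about 15° in the transition structure and about 40° in the form it reaches. We then look along the chain from N7 to the far ring. At the saddle point the distance H7···N4 measures 2.7 Å; it is 2.2 Å in the form it leaves and 3.2 Å in the form it reaches. OrbMol v2 aims to copy ωB97M-V/def2-TZVPD.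

That leaves the energies for the last corner of the board. Gas-phase electronic energy is meant, measured from the first minimum. The path crosses a saddle point 14.5 kcal/mol above the start. The path was traced from a single initial conformer. The step ends 5.8 kcal/mol above its start. The same top gives a barrier of 8.7 kcal/mol for the way back. Just one of the two paths over the top was computed.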